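`COc1ccc(C[C:3]#[CH:7])cc1.C[S:6][OH:5]`

I start with the groups on the reacting atoms. C3 is the carbon of the triple bond that carries a methylene group. That methylene leads to a benzene ring, and the ring also carries a methoxy group. C7 is the other carbon of the triple bond, and it carries one hydrogen and no other group. In the partner, S6 carries a methyl group and O5. O5 carries H5. Now the step as drawn: `COc1ccc(C[C:3]#[CH:7])cc1.C[S:6][OH:5]>>COc1ccc(C/[CH:3]=[CH:7]/[S@:6](C)=[O:5])cc1`.

As drawn, from left to right, this step is a syn addition of a sulfenic acid to an alkyne over five centres, giving the vinyl sulfoxide.

I read the changes off the two sides. C3-H5 forms. C7-S6 forms. O5-H5 breaks. That makes two new bonds and one lost bond. H5 ends on C3, and S6 ends on C7. S6 keeps O5 and its methyl group. C3 keeps the methylene group. C7 keeps its hydrogen. The ring and the methoxy group are drawn the same on both sides. So the atoms in play are C3, C7, S6, O5 and H5.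

Two things stay open for me: where the transition state lies, and whether the bonds change together or one after the other.

I fix my terms now. The level is B3LYP-D3(BJ)/def2-SVP in the gas phase, the energies are given in electronic energy and a barrier is counted from the complex of the two partners, unless something else is named. The bond orders are of Wiberg's kind, in the IAO basis.

I follow C3-H5, C7-S6 and O5-H5 along the path. The point at 26% of the stretch of the path in which the bonds change has an electronic energy at B3LYP-D3(BJ)/def2-SVP in the gas phase of 16.4 kcal/mol above the complex of the two partners, with 1.75 Å for C3-H5 (bond order 0.13), 2.52 Å for C7-S6 (0.19), 1.01 Å for O5-H5 (0.73).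

Now the top of the climb. How high is it? The climb comes out as a 20.7 kcal/mol barrier at B3LYP-D3(BJ)/def2-SVP in the gas phase, in electronic energy, above the complex of the two partners. Beside it stands a 24.3 kcal/mol barrier at ωB97M-V/def2-TZVP//B3LYP-D3(BJ)/def2-SVP in the gas phase, in electronic energy, above the complex of the two partners.

Where does the transition state lie? 44% of the stretch of the path in which the bonds change lies before the transition state. How far have the three changing bonds come there? The three forming and breaking bonds have made 41% of their change in bond order at the transition state, on average: by that measure (under 40% early, over 60% late) it is central; where it lies on the way, in per cent of the stretch, is another measure.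

Do O5-H5 and C3-H5 change together or one after the other? Along the path O5-H5 and C3-H5 change together. And which of these two is further along at the transition state? At the transition state, O5-H5 and C3-H5 are about equally far along. I note the shape of the whole path. The path has a single stage.

I go on along the path and read C3-H5, C7-S6 and O5-H5 again. The point at 74% of the stretch of the path in which the bonds change has an electronic energy at B3LYP-D3(BJ)/def2-SVP in the gas phase of 3.2 kcal/mol above the complex of the two partners, with 1.11 Å for C3-H5 (bond order 0.81), 2.09 Å for C7-S6 (0.72), 1.71 Å for O5-H5 (0.10). The point at 74% of that stretch is not the path's end: its energy stands 17.9 kcal/mol above the minimum at the product end of the path. The calculation gives a reaction energy of -14.7 kcal/mol at B3LYP-D3(BJ)/def2-SVP in the gas phase, in electronic energy, between the minima at the two ends of the path. The def2-SVP basis is too small for the bonds of oxidised sulfur. With the geometries unchanged, a better level, ωB97M-V/def2-TZVP, gives this step a reaction energy of -22.7 kcal/mol.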